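`C/[N:4]=[N+:3](\C)[N-:9]c1ccc(Br)cc1.FC(F)(F)[C:5]#[CH:7]>>C[N:4]1[N:3](C)[N:9](c2ccc(Br)cc2)[CH:7]=[C:5]1C(F)(F)F`

`C/[N:4]=[N+:3](\C)[N-:9]c1ccc(Br)cc1.C[C:5]#[CH:7]>>C[N:4]1[N:3](C)[N:9](c2ccc(Br)cc2)[CH:7]=[C:5]1C`

The two reactions drawn here belong to one class: read from left to right, each is a 1,3-dipolar cycloaddition of an azimine to an alkyne.

One group separates the two reactions: C5 of the alkyne carries a trifluoromethyl group in the trifluoromethyl member and a methyl group in the methyl member. Everything else in the drawings is common to both. The other partner, the same molecule in each case, is an azimine, a chain of three nitrogen atoms. N4 bears a methyl group and is drawn with a double bond to N3; N3 bears the second methyl group and the formal positive charge; N9 bears the formal negative charge and a phenyl ring with bromine at the position opposite the nitrogen. In the alkyne, C5 and C7 share the triple bond, C7 carries a hydrogen, and C5 carries the varied group. In each reaction two bonds form, N4-C5 and N9-C7, and these close a five-membered ring of N4, N3, N9, C7 and C5. N4-N3 drops to a single bond, and C5-C7 is drawn as a double bond in the product. The drawing shows no bond breaking outright. The varied group stands directly on C5, an atom that takes one of the new bonds, and C7, the atom next to it, takes the other. Each product is a ring with no formal charges and three adjacent nitrogens, with methyl groups on N4 and N3, the bromophenyl ring on N9, a hydrogen on C7, and the trifluoromethyl or methyl group on C5.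

Each structure is optimised at B3LYP-D3(BJ)/def2-SVP, and the harmonic frequencies are computed on it at the same level; the level and the medium stay the same throughout: B3LYP-D3(BJ)/def2-SVP, in the gas phase; which barrier is the lower is said only for gaps over 1.0 kcal/mol; a barrier means, for both members, the height above the separated molecules; to get the zero-point-corrected energy, the harmonic vibrations' zero-point energy is added to the electronic energy.

In electronic energy one finds a barrier of 7.2 kcal/mol for the trifluoromethyl member and of 14.8 kcal/mol for the methyl member; the trifluoromethyl member's is the lower by 7.6 kcal/mol.

For the trifluoromethyl member the barrier in the zero-point-corrected energy is 8.0 kcal/mol, for the methyl member it is 15.9 kcal/mol; between the two lies a gap of 7.9 kcal/mol, the trifluoromethyl member being the lower.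

Going from electronic energy to the zero-point-corrected energy, the barrier of the trifluoromethyl member moves by +0.8 kcal/mol, that of the methyl member by +1.1 kcal/mol; the gap, the methyl member's barrier less the trifluoromethyl member's, goes from +7.6 kcal/mol to +7.9 kcal/mol: a move of 0.3 kcal/mol.

Across 532 counted pairs of 359 reactions in this class, a gap moves by 0.2 kcal/mol in the median where a barrier moves by 0.9 kcal/mol (sizes alone), and by 0.3 kcal/mol or less in eight pairs of ten; where the gap is called in electronic energy, in 355 pairs, the order holds in the zero-point-corrected energy in 342, turns in none and is too close to call in 13; this pair is one of those counted.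

As for a further pair of this class, the gap in electronic energy carries over to the zero-point-corrected energy as it is, within 0.3 kcal/mol in eight cases of ten; a barrier by itself moves by 0.9 kcal/mol in the median, at least twice as far as a gap (0.2 kcal/mol); the 0.3 kcal/mol comes from the spread of the gaps' moves and says nothing of the error of the harmonic treatment.

The gap of this pair moves by 0.3 kcal/mol, which lies within the 0.3 kcal/mol that covers eight cases of ten; the trifluoromethyl member has the lower barrier in electronic energy and in the zero-point-corrected energy alike: the order holds.

How often such an estimate holds was counted on some computed cases of the class; for further cases it may hold less often.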